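Three bonds are on my list in `C[CH2:8][S:2][S@@:9](C1CCC1)=[O:5]>>C[CH:8]=[S:2].C1CC([S:9][OH:5])C1`: H8-O5 forms, H8-C8 breaks, S2-S9 breaks. As drawn, from left to right, this step is a syn elimination of a thiosulfinate over five centres, giving a thiocarbonyl compound and a sulfenic acid.

I read the reactant, `C[CH2:8][S:2][S@:9](=[O:5])C1CCC1`, atom by atom. C8 is the methylene carbon of an ethyl group, and it carries H8. C8 is bonded to S2. S2 is bonded to S9. S9 carries O5 and a ring of four carbons. So the chain runs from H8 over C8, S2 and S9 to O5. H8 leaves C8 and lands on O5. I commit to that.

The drawing shows what else changes. C8-S2 rises to a double bond, and that gives `C[CH:8]=[S:2]`. S9-O5 drops to a single bond, and with the former H8 on O5 that gives `[OH:5][S:9]C1CCC1`. S9 keeps its ring of four carbons. The five atoms H8, C8, S2, S9 and O5 form the ring of the transition state.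

That is my map. Now I fix the ground rules for the numbers. Energies are given in electronic energy at B3LYP-D3(BJ)/def2-SVP in the gas phase and a barrier is counted from the minimum at the reactant end of the path, unless something else is named. As for the bonds, the bond orders are of Wiberg's kind, in the IAO basis.

Where does the transition state lie? The transition state is reached at 46% of the stretch of the path in which the bonds change. How high does it stand? The calculation has a barrier of 17.8 kcal/mol above the minimum at the reactant end of the path, in electronic energy at B3LYP-D3(BJ)/def2-SVP in the gas phase. Beside that comes a barrier of 28.7 kcal/mol above the minimum at the reactant end of the path, in electronic energy at ωB97M-V/def2-TZVP//B3LYP-D3(BJ)/def2-SVP in the gas phase.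

How far have the bond changes come at the transition state? Judged by how far the bond changes have come at the transition state, 53% on average (under 40% early, over 60% late), the transition state is central; the per cent of the stretch says where it lies on the way, which is another measure.

Do H8-C8 and H8-O5 change together or one after the other? Along the path H8-C8 and H8-O5 change together. At the transition state, H8-C8 and H8-O5 are about equally far along. I give S2-S9 a line of its own. S2-S9 is half changed at 46% of the stretch of the path in which the bonds change. Along the path the bonds change in one stage.

Now I keep my eye on H8, between C8 and O5, and on S2-S9. 50% into the stretch of the path in which the bonds change, the electronic energy at B3LYP-D3(BJ)/def2-SVP in the gas phase stands at 16.7 kcal/mol above the minimum at the reactant end of the path; H8-O5 is 1.08 Å long (bond order 0.62), H8-C8 is 1.54 Å long (0.25), S2-S9 is 2.60 Å long (0.33).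

I stay with the same three bonds, H8-O5, H8-C8 and S2-S9. 100% into that stretch the energy stands at 10.0 kcal/mol; H8-O5 is 0.99 Å long (bond order 0.80), H8-C8 is 2.03 Å long (0.06), S2-S9 is 2.91 Å long (0.13). For the whole step, the calculation has an 8.7 kcal/mol reaction energy between the minima at the two ends of the path, in electronic energy at B3LYP-D3(BJ)/def2-SVP in the gas phase. Oxidised sulfur needs a larger basis than def2-SVP. B3LYP-D3(BJ)/def2-SVP puts this step's reaction energy too low: on the same geometries ωB97M-V/def2-TZVP gives +17.0 kcal/mol.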